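`[cH:6]1[cH:2][cH:1][n:5][n:9][cH:8]1.CN(C)C(=O)[CH:4]=[CH2:7]>>CN(C)C(=O)[C@@H:4]1[C@@H:8]2[CH:6]=[CH:2][C@@H:1]([N:5]=[N:9]2)[CH2:7]1`

`[cH:6]1[cH:2][cH:1][n:5][n:9][cH:8]1.O=C(C(F)(F)F)[CH:4]=[CH2:7]>>O=C(C(F)(F)F)[C@H:4]1[C@H:8]2[CH:6]=[CH:2][C@H:1]([N:5]=[N:9]2)[CH2:7]1`

Taken from left to right as drawn, each of the two reactions is a Diels-Alder reaction of an azine with an alkene or allene.

The single change between the two structures lies in the group on C4: the dimethylcarbamoyl member carries a dimethylcarbamoyl group there, the trifluoroacetyl member a trifluoroacetyl group. The left-hand side of each reaction has two separate molecules: pyridazine, whose ring runs through C6, C2, C1, N5, N9 and C8, and an alkene with a double bond between C4 and its methylene end, C7. The right-hand side has one bicyclic molecule, in which C1 and C8 are bridgeheads linked by three bridges: C2 and C6, N5 and N9, C7 and C4. Two bonds form in both members: C1-C7 and C8-C4 are new bonds. No connection between two atoms is gone. C7-C4 drops to a single bond; C1-N5, N9-C8, C2-C1 and C6-C8 each drop to a single bond; N5-N9 rises to a double bond, and C6-C2 rises to a double bond. On both sides the changed group stands directly on C4, an atom whose bonds change. Its carbonyl carbon is bonded to C4, and the dimethylamino part or the trifluoromethyl part stands one atom further off, on that carbonyl carbon.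

The four numbers rest on the structures optimised at B3LYP-D3(BJ)/def2-SVP; a difference of 1.0 kcal/mol or less is too close to call; above that, the lower reaction energy is the more negative or less positive one; the four reaction energies are electronic energies, computed for the gas phase; both reaction energies are defined alike: the difference between the separate, relaxed molecules of the two sides, with the left-hand side subtracted. At M06-2X/def2-TZVP the reaction energy of the dimethylcarbamoyl member is -10.9 kcal/mol and that of the trifluoroacetyl member -9.8 kcal/mol, so that the dimethylcarbamoyl member lies 1.1 kcal/mol lower. At ωB97M-V/def2-TZVP, -13.8 kcal/mol is computed as the reaction energy of the dimethylcarbamoyl member, -12.4 kcal/mol as that of the trifluoroacetyl member: a difference of 1.4 kcal/mol, and the dimethylcarbamoyl member lies lower. The difference, the trifluoroacetyl member's reaction energy less the dimethylcarbamoyl member's, is itself a reaction energy: that of a formal exchange, the trifluoroacetyl member's reaction run forwards and the dimethylcarbamoyl member's run backwards. Putting ωB97M-V/def2-TZVP in place of M06-2X/def2-TZVP shifts the dimethylcarbamoyl member's reaction energy by -2.9 kcal/mol and the trifluoroacetyl member's by -2.6 kcal/mol; with its sign, the difference is +1.1 kcal/mol before and +1.4 kcal/mol after the change, 0.3 kcal/mol apart. Within the class (319 counted pairs from 277 reactions), the median sizes are 2.9 kcal/mol for the shift of a reaction energy and 0.3 kcal/mol for the change of a difference; in eight pairs out of ten the change stays at 0.7 kcal/mol or less; a lower member is named at M06-2X/def2-TZVP in 234 pairs; at ωB97M-V/def2-TZVP that member stays lower in 206, gives way in none, and the call is too close in 28; this pair was itself counted for the class. For one more pair from the class, take the difference as it stands at M06-2X/def2-TZVP and use that value at ωB97M-V/def2-TZVP: eight pairs out of ten stay within 0.7 kcal/mol; the lower member stays the lower in 206 of 234 pairs that can be ranked; a difference changes by 0.3 kcal/mol in the median, a reaction energy on its own shifts by 2.9 kcal/mol: at least twice as much; what is measured is the change of level, not the error of either level. The rule, applied to this pair, misses by 0.3 kcal/mol, within the 0.7 kcal/mol allowed; and the dimethylcarbamoyl member keeps the lower reaction energy from M06-2X/def2-TZVP to ωB97M-V/def2-TZVP.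

How often such an estimate holds was counted on some computed cases of the class; for further cases it may hold less often.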